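We begin with what the forecaster had: the structures, the bonds that change, the level, the medium and the question asked. It had no number of the calculation. We write the step on the board: `[C@@H]1(Cc2c(C3(O1)CC[N:6](CCC)CC3)cnn2-c1ccccc1)OC.Fc1ccc(cc1)[CH2:9][Br:4]>>CCC[N@+:6]1([CH2:9]c2ccc(F)cc2)CC[C@]2(CC1)O[C@@H](OC)Cc1c2cnn1-c1ccccc1.[Br-:4]`. The step is a displacement of halide from an alkyl halide by a tertiary amine. On the left stand two neutral molecules: the substrate, with a propyl group on its ring nitrogen N6, and the fluorobenzyl bromide, in which C9 carries Br4 and a fluorinated benzene ring. On the right stand a cation and bromide. N6-C9 forms and C9-Br4 breaks.

The forecaster reasoned that two neutral partners would become a cation and an anion. It argued that only the attraction within the developing ion pair would pay for that separation, and it expected this to cost energy. It expected bromide to be a good leaving group. The forecaster thought the benzylic carbon would let the ring help the carbon in flight. It also expected a strongly basic amine and a large, polarizable substrate to lower the barrier. Against this, the forecaster reasoned that a fully substituted nitrogen bearing a propyl group would resist the incoming benzyl group. The forecaster concluded with one number for the free energy barrier. For the geometry, it expected a benzylic carbon to tolerate long partial bonds on both sides. The forecaster reasoned that charge separation should come late, so C9-Br4 should be clearly stretched. It also expected N6-C9 to stand well off its final length, and it thought resistance at the nitrogen would keep the benzyl group back.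

Now we turn to the calculation. A neural network potential named OrbMol v2 provided both energies and geometries. For all that comes next, numbers mean gas-phase free energy (low modes treated after Grimme, at 298 K and 1 atm), measured from the two partners' complex, if nothing else is said. How high is the step? The calculation yields a barrier of 25.8 kcal/mol. The blind forecast of 21.0 kcal/mol for the barrier lies 4.8 kcal/mol under the calculated value. The barrier rests on a single starting conformer.

What do the two bonds look like at the transition state? On the numbers we use for this, GFN2-xTB yielded the Wiberg bond orders and the charges. The computed structure has a bond order of 0.35 for N6-C9 at the saddle beside a bond order of 0.45 for C9-Br4.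

Now the lengths, and we take the bond to bromine at the head of the list. The optimised geometries give a C9-Br4 distance of 1.97 Å at the path's reactant end and C9-Br4 at 2.58 Å at the transition state. The forecast of 2.50 Å for C9-Br4 is 0.08 Å shorter than the calculated value. The bond to nitrogen comes next, and here we write N6-C9 at 1.53 Å at the end of the path and N6-C9 at 2.01 Å at the saddle point. The forecast of 2.10 Å for N6-C9 is 0.09 Å longer than the calculated value. The potential imitates ωB97M-V in def2-TZVPD.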